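`CC(=O)OC[C@:6]1(C(F)(F)F)[CH2:7][C:4](=O)[O:5]1>>CC(=O)OC[C:6](C(F)(F)F)=[O:5].O=[C:4]=[CH2:7]`

`CC(C)C[C@:6]1(C(F)(F)F)[CH2:7][C:4](=O)[O:5]1>>CC(C)C[C:6](C(F)(F)F)=[O:5].O=[C:4]=[CH2:7]`

Taken from left to right as drawn, the one reaction is a [2+2] cycloreversion of a beta-lactone to a ketene and a carbonyl compound and so is the other.

Both members have one molecule on the left-hand side, a beta-lactone with a four-membered ring, and two molecules on the right-hand side, one of them the same ketene. The ring runs C6, C7, C4, O5; C4 is the lactone carbonyl carbon, and C6 carries the trifluoromethyl group. Read across the arrow, the ring is gone: C7-C6 breaks and O5-C4 breaks. The ketene holds C7 and C4, and there C7-C4 rises to a double bond. The other molecule on the right-hand side is a ketone holding C6 and O5, and there C6-O5 rises to a double bond. C6 is a stereocentre as drawn on the left-hand side and is none on the right-hand side. The one group that is changed is the other substituent on C6: an acetoxymethyl group in the acetoxymethyl member, an isobutyl group in the isobutyl member. Each is joined to C6 through a methylene carbon. On the left-hand side the group sits directly on C6, a ring atom whose bonds change. On the right-hand side it sits directly on C6 again, now the carbonyl carbon of the ketone. The ketene carries no part of it.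

A difference of 1.0 kcal/mol or less is too close to call; above that, the lower reaction energy is the more negative or less positive one; both reaction energies are defined alike: the difference between the separate, relaxed molecules of the two sides, with the left-hand side subtracted; neither the kind of energy nor the medium changes: each number is an electronic reaction energy in the gas phase; the same structures, those optimised at B3LYP-D3(BJ)/def2-SVP, are used at both levels.

At B3LYP-D3(BJ)/def2-SVP the acetoxymethyl member shows a reaction energy of 36.4 kcal/mol, the isobutyl member one of 32.1 kcal/mol, so that the isobutyl member lies 4.3 kcal/mol lower.

The acetoxymethyl member's reaction energy at ωB97M-V/def2-TZVP amounts to 36.0 kcal/mol, the isobutyl member's to 32.0 kcal/mol: a difference of 4.0 kcal/mol, and the isobutyl member lies lower.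

On paper, the isobutyl member's reaction forwards and the acetoxymethyl member's backwards add up to an exchange, whose energy is the isobutyl member's reaction energy less the acetoxymethyl member's.

The acetoxymethyl member's reaction energy shifts by -0.4 kcal/mol between B3LYP-D3(BJ)/def2-SVP and ωB97M-V/def2-TZVP; the isobutyl member's shifts by -0.1 kcal/mol; with its sign, the difference is -4.3 kcal/mol before and -4.0 kcal/mol after the change, 0.3 kcal/mol apart.

From 138 reactions of this class 170 pairs were formed and counted: a pair's difference changes by a median of 0.8 kcal/mol, against 1.0 kcal/mol for a reaction energy alone, both as sizes; in eight pairs out of ten the change is 1.4 kcal/mol or less; ranking is possible at B3LYP-D3(BJ)/def2-SVP for 136 pairs: at ωB97M-V/def2-TZVP the ranking comes out the same in 126, opposite in none, too close to call in 10; that count includes this pair.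

If a further pair from the class is to be judged, take the difference as it stands at B3LYP-D3(BJ)/def2-SVP and use that value at ωB97M-V/def2-TZVP: eight pairs out of ten stay within 1.4 kcal/mol; in 126 of the 136 ranked pairs the lower member stays the same; single reaction energies are shifted more, but less than twice as much: 1.0 kcal/mol against 0.8 kcal/mol in the median; the counts compare one setting with the other and give no verdict on either level.

The rule, applied to this pair, misses by 0.3 kcal/mol, within the 1.4 kcal/mol allowed; the ranking is the same both times: the isobutyl member lies lower at B3LYP-D3(BJ)/def2-SVP and at ωB97M-V/def2-TZVP.

How often such an estimate holds was counted on some computed cases of the class; for further cases it may hold less often.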